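`FC(F)(F)[C:7]#[N+:3][S-:5].c1csc([CH:9]=[O:8])c1`

Two groups stand out at the reacting atoms as drawn: a trifluoromethyl group on C7, and on C9 a thiophene ring, joined through its carbon next to the ring sulfur, with one hydrogen beside it. The reaction as drawn is `FC(F)(F)[C:7]#[N+:3][S-:5].c1csc([CH:9]=[O:8])c1>>FC(F)(F)[C:7]1=[N:3][S:5][C@@H:9](c2cccs2)[O:8]1`. As drawn, from left to right, this step is a 1,3-dipolar cycloaddition of a nitrile sulfide to a carbonyl group. On the left stand two molecules. `FC(F)(F)[C:7]#[N+:3][S-:5]` is an open chain: C7 is triply bonded to N3, which carries a formal positive charge, and the terminal sulfur S5, bonded to N3 alone, carries a formal negative charge. `[O:8]=[CH:9]c1cccs1` is an aldehyde on a thiophene ring, with its aldehyde carbon C9 double-bonded to O8. On the right stands one molecule, `FC(F)(F)[C:7]1=[N:3][S:5][C@@H:9](c2cccs2)[O:8]1`, a five-membered ring of two carbons, one nitrogen, one sulfur and one oxygen, with the formal charges gone. Two bonds are new: C7-O8 forms between the nitrile carbon and the aldehyde oxygen, and S5-C9 forms between the sulfur and the aldehyde carbon. O8-C9 drops to a single bond. C7-N3 is a double bond on the product side. In the ring, O8 is bonded to both C7 and C9, and S5 lies between N3 and C9. C9 becomes a stereocentre, drawn with one definite configuration. One set of geometries, optimised at B3LYP-D3(BJ)/def2-SVP, serves both levels; reaction energies are differences between the separate, relaxed molecules of the two sides; the comparison is of electronic energies in the gas phase. For this step the calculation gives a reaction energy of -25.5 kcal/mol at B3LYP/def2-SVP and of -32.8 kcal/mol at B3LYP-D3(BJ)/def2-SVP: the reaction energy shifts by -7.3 kcal/mol. For this class (63 counted steps), the same change of level shifts the reaction energy by -7.3 kcal/mol in the median, by -9.4 kcal/mol to -5.6 kcal/mol in eight of ten; among those counted, this step lies inside that span. Given a further step of the class, take 7.3 kcal/mol off its reaction energy at B3LYP/def2-SVP to estimate the one at B3LYP-D3(BJ)/def2-SVP, allowing 2.1 kcal/mol, that span's farthest reach from its median; it is the shift's spread that the margin measures: how near either level comes to the true value is another matter. Worked on this step, -25.5 kcal/mol less 7.3 kcal/mol makes -32.8 kcal/mol: the value at B3LYP-D3(BJ)/def2-SVP, to the tenth. This step's reaction energy is better taken from ωB97M-V/def2-TZVP, which on the same geometries gives -42.4 kcal/mol.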